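Which bonds change between which atoms in the step `CC(C)(C)/[CH:8]=[CH:2]/[CH2:7][S@@:9](C)=[O:5]>>CC(C)(C)[C@H:8]([O:5][S:9]C)[CH:2]=[CH2:7]`, and what barrier does the calculation give for it? In the reactant `C[S@@:9](=[O:5])[CH2:7]/[CH:2]=[CH:8]/C(C)(C)C`, C8 carries a tert-butyl group and a hydrogen and is joined to C2 by a double bond drawn trans. C2 is joined to the methylene carbon C7, and C7 is joined to S9. S9 is a drawn stereocentre that carries a methyl group and O5, with a double bond drawn to O5. The product is `[CH2:7]=[CH:2][C@@H:8]([O:5][S:9]C)C(C)(C)C`, a sulfenate ester. As drawn, from left to right, this step is a [2,3]-sigmatropic rearrangement of an allylic sulfoxide or selenoxide (the Mislow-Evans type). In this product C8 is the drawn stereocentre and carries the tert-butyl group, a hydrogen, C2 and O5, while C2 and C7 make up a terminal vinyl group. O5 bridges C8 and S9, and S9 carries only O5 and its methyl group. C8-O5 forms and C7-S9 breaks. C2-C7 rises to a double bond, C8-C2 drops to a single bond, and S9-O5 drops to a single bond. At the saddle point the reacting atoms C8, C2, C7, S9 and O5 form a ring of five atoms. All barriers rest on electronic energies from B3LYP-D3(BJ)/def2-SVP; a barrier is counted from the reactant at its lowest located minimum; a solvent model enters by single points alone, on the geometries optimised in the gas phase. For this step a barrier of 11.1 kcal/mol in the gas phase stands beside one of 14.8 kcal/mol in a conductor-like polarizable continuum model of acetonitrile: the change of medium shifts the barrier by +3.7 kcal/mol. Looking at all 157 counted steps of this class, a median shift of +2.8 kcal/mol is found, and a span of +1.9 kcal/mol to +3.4 kcal/mol for eight of ten; this step belongs to those counted and lies above that span. For a further step that belongs to this class, the barrier in the conductor-like model of acetonitrile is estimated as the one in the gas phase plus 2.8 kcal/mol, the margin being 0.9 kcal/mol, the span's greatest distance from the median; the margin tells how well the one medium's barrier can stand in for the other's, nothing on the continuum model's accuracy. With this step's own numbers the rule reads 11.1 kcal/mol plus 2.8 kcal/mol, or 13.9 kcal/mol, while the conductor-like model of acetonitrile gives 14.8 kcal/mol, so that 0.9 kcal/mol lies between the two, inside the margin; without the 2.8 kcal/mol of the rule the gap is 3.7 kcal/mol; the margin goes by the span's longer side, so a step past the end that lies nearer the median may still be inside it. B3LYP-D3(BJ)/def2-SVP puts this step's gas-phase barrier too low: on the same geometries ωB97M-V/def2-TZVP gives 23.7 kcal/mol.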